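How far along its path does the saddle point of this step lie, and where does that put it among steps of its kind?

Let us read the drawing and take the groups on and next to the reacting atoms one at a time: `CCOC(=O)[C:2]1=[CH:5][C:6](=O)[C:3](=[O:4])[O:8]1>>CCOC(=O)[C:2]([CH:5]=[C:6]=O)=[O:8].[C-:3]#[O+:4]`. On the left stands a five-membered ring made of C2, C5, C6, C3 and O8. C2 carries the ethyl ester group outside the ring. Within the ring, C2 is joined to O8 by a single bond and to C5 by a double bond. C5 carries one hydrogen, and that hydrogen is its only substituent. C6 carries a carbonyl oxygen that bears no label in the drawing. Its ring neighbour C3 carries O4 as a second carbonyl oxygen, so two carbonyl carbons stand side by side in the ring. C3 is also the ring carbon bonded to O8, which places O8 between C3 and C2. On the right stand two molecules: an open chain that holds the ethyl ester group, and carbon monoxide, made of C3 and O4.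

As drawn, from left to right, this step is a loss of carbon monoxide from a furan-2,3-dione to an alpha-oxoketene.

Now the account of the bonds, atom by atom. The ring opens at O8-C3, which breaks. C3-C6 breaks as well, and that sets C3 free with O4. No new bond forms between atoms that were apart. The remaining changes are changes of order along the atoms already joined. C3-O4 rises to a triple bond in the carbon monoxide. O8-C2 rises to a double bond, so O8 ends as a carbonyl oxygen on C2. C5-C2 drops to a single bond. C6-C5 rises to a double bond, so C6 ends with a double bond on each side, one to C5 and one to its own oxygen. The ethyl ester group stays on C2 throughout, and the hydrogen stays on C5. Read along the open chain, the product runs from the ester carbon to C2, then C5, then C6, and ends at the oxygen of C6.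

Energies are electronic, at B3LYP-D3(BJ)/def2-SVP in the gas phase, counted from the minimum at the reactant end of the path; how far a bond has come means the share made of its change in Wiberg bond order between the path's two ends. The step has a barrier of 25.0 kcal/mol and a reaction energy of +14.7 kcal/mol. The saddle point has O8-C3 at 2.07 Å (bond order 0.25) and C3-C6 at 2.01 Å (bond order 0.41). There the two breaking bonds have come 64% of their way on the mean; in its class, 158 steps computed alike, the median is 69% and eight of ten lie between 65% and 74%: this step lies at the lower edge of that span, within a point of its end. Cut in two at their median reaction energy, +18.8 kcal/mol, these steps part so: the less uphill half has its saddle points at a median of 67%, the other half at 72%: in this class the bonds have come less far at the saddle points of the less uphill steps; this step is of the less uphill half. Beside two other classes computed alike, from the most downhill on, each with its median reaction energy and the median of how far the bonds have come at its saddle points: 67 steps of the kind an allylboration of an aldehyde: -36.4 kcal/mol, 38%; 251 steps of the kind a [2+2] cycloaddition of two ketenes to a 4-alkylidene beta-lactone (the diketene type): -30.8 kcal/mol, 33%; this step's own class, 158 steps: +18.8 kcal/mol, 69%. Of every 100 steps of this step's class 78 have the bond in O8-C3's place further along at the saddle point, 0 the one in C3-C6's place, and in 22 the two are level or no call can be made; in this step O8-C3 is the further along. On a next step of this step's class allow for 5 points to either side of the class's median: eight of ten or more of its steps lie within that; less far the less uphill that next step is.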